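This is all the forecaster saw: `C[N:7]([CH2:9][CH:2]=[CH2:8])[C:3](c1ccccc1F)=[CH2:5]>>C/[N:7]=[C:3](/c1ccccc1F)[CH2:5][CH2:8][CH:2]=[CH2:9]`. The forecaster thought that the allyl group would migrate from N7 to C5. As drawn, from left to right, this step is a Claisen-type [3,3]-sigmatropic rearrangement of an allyl vinyl or allyl aryl ether, sulfide or amine.

I read the labels myself before anything else. N7 carries a methyl group, C9 and C3. C9 belongs to an allyl chain that runs from C9 through C2 to C8, with the double bond between C2 and C8. C3 carries the fluorophenyl ring and a double bond to the methylene end C5. Now the right side. N7 keeps its methyl group and is double-bonded to C3. C5 is joined to C8. C2 and C9 now share the double bond.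

I commit to the bookkeeping. C5-C8 forms. N7-C9 breaks. C3-N7 rises to a double bond. C9-C2 rises to a double bond. C5-C3 drops to a single bond. C2-C8 drops to a single bond. Six atoms take part: N7, C3, C5, C8, C2 and C9. At the transition state they form a ring in a boat, roughly as in the boat form of cyclohexane.

Back to the forecaster, with only this much in hand. The forecaster reasoned that the lone pair on N7 would make C5 nucleophilic. It reasoned that this would lower the barrier against an all-carbon version. The forecaster judged that the boat would raise the barrier again. The forecaster expected the change from enamine to conjugated imine to run strongly downhill. It expected the new bond to be still long at the transition state and the breaking bond to be stretched. The forecaster judged the motions of the heavy atoms to be roughly balanced. It concluded that the transition state would be central. It guessed one figure for the barrier and one for each of the two distances.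

Now I open the calculation. Unless the sentence names something else, read every energy as free energy (harmonic, 1 M) at ωB97M-V/def2-TZVP on geometries from B3LYP-D3(BJ)/def2-SVP in the gas phase and every barrier as measured from the reactant at its lowest located minimum.

I start with the two ends of the step. Between them lies a reaction energy of -7.0 kcal/mol in free energy (harmonic, 1 M) between the reactant and the product, each at its lowest located minimum at ωB97M-V/def2-TZVP//B3LYP-D3(BJ)/def2-SVP in the gas phase.

Now the climb. The calculation gives a 45.9 kcal/mol barrier in free energy (harmonic, 1 M) above the reactant at its lowest located minimum at ωB97M-V/def2-TZVP//B3LYP-D3(BJ)/def2-SVP in the gas phase. The blind forecast of 30.0 kcal/mol for the barrier in free energy (harmonic, 1 M) above the reactant at its lowest located minimum at ωB97M-V/def2-TZVP//B3LYP-D3(BJ)/def2-SVP in the gas phase came out 15.9 kcal/mol too low.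

Next I go to the saddle point itself. The optimised structure has a single imaginary frequency of 442i cm-1. What moves in that mode? C5-C8 makes up 50% of the stretching of the two forming and breaking bonds in the imaginary mode. N7-C9 makes up 50% of the stretching of the two forming and breaking bonds in the imaginary mode.

I take the forming bond. The optimised path has C5-C8 at 1.55 Å at the product end of the path and C5-C8 at 2.36 Å at the transition state. The forecast of 2.25 Å for C5-C8 came out 0.11 Å too short, which counts as a hit.

Now the breaking bond. Here the path has N7-C9 at 1.46 Å at the reactant end of the path and N7-C9 at 2.14 Å at the transition state. The forecast of 1.95 Å for N7-C9 came out 0.19 Å too short.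

The distances are settled. I turn to bond orders and charges. Bond orders are Wiberg bond orders in the IAO basis and charges are IAO charges, at B3LYP-D3(BJ)/def2-SVP.

At the saddle point the two bonds in question carry a bond order of 0.33 for C5-C8 at the transition state and a bond order of 0.39 for N7-C9. The other ring bonds carry a bond order of 1.40 for C3-N7 and a bond order of 1.44 for C9-C2. Beside them stand a bond order of 1.45 for C5-C3 and a bond order of 1.52 for C2-C8.

Then the two ends of the breaking bond. The nitrogen end has N7 with a charge of -0.18 e at the reactant end of the path and N7 with a charge of -0.29 e at the transition state. The carbon end has C9 with a charge of -0.14 e at the reactant end of the path and C9 with a charge of -0.20 e at the transition state.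

How far has each bond come? C5-C8 stands at 33% of its change in bond order. N7-C9 stands at 61% of its change in bond order. The two forming and breaking bonds have made 47% of their change in bond order on average. Set side by side, at the transition state, C5-C8 is less advanced than N7-C9. And the sequence? Along the path N7-C9 changes before C5-C8. Along the path the bonds change in one stage.

One question remains, the place of the saddle point on the path. The blind forecast that the transition state would be central holds: this is a central transition state.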